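Four bonds have to be made or broken in `[H]/[N:1]=[CH:7]/C=C.C=[CH:9][CH2:5][NH2:3]>>[NH:3]=[CH2:5].C=C[CH:7]([NH2:1])[CH:9]=C`: C9-C7 and H3-N1 are the new bonds, and C5-C9 and N3-H3 are lost. By its class are meant the steps of two public data sets, computed anew, that share its pattern of bonds formed, broken and changed in order between the same elements. One reactant, `[H]/[N:1]=[CH:7]/C=C`, is an open-chain imine: N1 carries one hydrogen and is doubly bonded to C7, and C7 carries one hydrogen and a vinyl group. The other reactant, `C=[CH:9][CH2:5][NH2:3]`, is allylamine: C5 carries two hydrogens and joins the amino nitrogen N3 to C9, and C9 is the inner carbon of a vinyl group. H3 is one of the two hydrogens on N3. Both molecules are neutral, and neither contains a ring as drawn. N1 and N3 are the only atoms in the reaction other than carbon and hydrogen. The vinyl group that holds C9 is handed from C5 to C7, and H3 is handed from N3 to N1 in the same step. At the saddle point the reacting atoms form a ring of six atoms, running C5, C9, C7, N1, H3, N3 and back to C5. The terminal carbons of the two vinyl groups carry no label and stand outside that ring. C5-N3 rises to a double bond and C7-N1 drops to a single bond. The products are methanimine, `[NH:3]=[CH2:5]`, and `C=C[CH:7]([NH2:1])[CH:9]=C`, in which C7 now bears two vinyl groups, one hydrogen and an amino group, with H3 and the original hydrogen on N1. Barriers from the separated molecules, in electronic energy, in the gas phase, on geometries optimised at B3LYP-D3(BJ)/def2-SVP. At B3LYP/def2-SVP this step's barrier is 63.0 kcal/mol, at B3LYP-D3(BJ)/def2-SVP 55.5 kcal/mol: a move by -7.5 kcal/mol. Among the 88 steps of its class computed alike the median move is -7.2 kcal/mol; between -8.4 kcal/mol and -5.7 kcal/mol lie eight of ten: this step lies inside that span. A next step of this class computed alike: its barrier at B3LYP/def2-SVP plus the class's median, give or take 1.5 kcal/mol, is what to expect at B3LYP-D3(BJ)/def2-SVP: it held in eight of ten or more of these steps. For this step too the sum came within the allowance: 55.8 kcal/mol, 0.3 kcal/mol from its barrier at B3LYP-D3(BJ)/def2-SVP; taken as it is, the barrier at B3LYP/def2-SVP misses that at B3LYP-D3(BJ)/def2-SVP by 7.5 kcal/mol; this step is itself among the 88 steps counted.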